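`C/[N:4]=[C:7](\C)[O:1][C:2](=O)c1ccc([N+](=O)[O-])cc1>>C[N:4]([C:7](C)=[O:1])[C:2](=O)c1ccc([N+](=O)[O-])cc1`

`COc1ccc([C:2](=O)[O:1]/[C:7](C)=[N:4]/C)cc1>>COc1ccc([C:2](=O)[N:4](C)[C:7](C)=[O:1])cc1`

Each of the two reactions drawn here, read from left to right, is a Mumm rearrangement.

The single change between the two structures lies in the aryl group on C2: the 4-nitrophenyl member carries a 4-nitrophenyl ring there, the 4-methoxyphenyl member a 4-methoxyphenyl ring. All else in the drawings is common to the two. C2 is a carbonyl carbon and one of the reacting atoms, gaining one bond and losing another, so the varied aryl group stands directly on a reacting atom, joined to C2 through a ring carbon. The part that distinguishes the rings, the nitro group in the 4-nitrophenyl member and the methoxy group in the 4-methoxyphenyl member, sits further off, on the ring carbon opposite that point of attachment.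

Apart from its aryl ring, each reactant is an open-chain molecule. Its central carbon C7 bears a methyl group, a double bond to N4 and a single bond to O1; N4 bears another methyl group, and O1 bears the aroyl unit built on C2. N4 and C2 are linked through C7 and O1. In both reactions the N4-C2 bond forms and the O1-C2 bond breaks. C7-O1 rises to a double bond, and C7-N4 drops to a single bond. Each product is an imide: N4 carries its methyl group, an acetyl group made up of C7, O1 and the methyl group on C7, and the aroyl group built on C2.

Both members' barriers are counted from the reactant at its lowest located minimum; one set of geometries, from the gas phase, serves both media; gaps of 1.0 kcal/mol or less are left uncalled; the numbers compared are electronic energies at B3LYP-D3(BJ)/def2-SVP. In the gas phase the barrier is 20.3 kcal/mol for the 4-nitrophenyl member and 21.9 kcal/mol for the 4-methoxyphenyl member, a gap of 1.6 kcal/mol with the 4-nitrophenyl member as the lower. The 4-nitrophenyl member's barrier stands at 17.8 kcal/mol and the 4-methoxyphenyl member's at 20.3 kcal/mol in a conductor-like polarizable continuum model of acetonitrile; the 4-nitrophenyl member's is the lower by 2.5 kcal/mol. From the gas phase to the conductor-like model of acetonitrile the 4-nitrophenyl member's barrier moves by -2.5 kcal/mol and the 4-methoxyphenyl member's by -1.6 kcal/mol; taken as the 4-methoxyphenyl member's barrier less the 4-nitrophenyl member's, the gap is +1.6 kcal/mol in the gas phase and +2.5 kcal/mol in the conductor-like model of acetonitrile, a move of 0.9 kcal/mol. Over 141 counted pairs, made of 117 reactions of this class, by size, the median move is 0.7 kcal/mol for a barrier and 0.5 kcal/mol for a gap, and eight gaps of ten move by 1.1 kcal/mol or less; counted over the 74 pairs whose gap is called in the gas phase: the same order in the conductor-like model of acetonitrile in 55, the other order in none, too close to call in 19; this pair is one of those counted. With a further pair of the class in view, the gap in the conductor-like model of acetonitrile is estimated as the gap in the gas phase, plus or minus 1.1 kcal/mol in eight cases of ten; against a gap's 0.5 kcal/mol, a barrier's own median move is 0.7 kcal/mol: more, but not twice as much; none of these numbers says how accurate the continuum model is. Here the gap moves by 0.9 kcal/mol, which is within the allowance of 1.1 kcal/mol; the order of the two holds, with the 4-nitrophenyl member the lower in the gas phase as in the conductor-like model of acetonitrile.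

How often such an estimate holds was counted on some computed cases of the class; for further cases it may hold less often.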